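Which groups sit on the reacting atoms of `c1(Cl)c(Cl)c(OC[C@]([NH2+:10]CCC)([O-:2])OCC(F)(F)F)cc2C[C@@H](CC)C(=O)c12.c1cc[c:8](=[O:5])[nH:4]c1>>C([NH:10][C@@]([OH:2])(OCC(F)(F)F)COc1c(Cl)c(c2c(C[C@@H](CC)C2=O)c1)Cl)CC.[OH:5][c:8]1[n:4]cccc1`? On the left, N10 carries a formal positive charge, a propyl group and H10, while O2 carries a formal negative charge. Both are bonded to one tetrahedral carbon, which also bears a trifluoroethoxy group and an aryloxymethyl arm. In the pyridone, H4 sits on the ring nitrogen N4, and the neighbouring ring carbon C8 bears O5 as a carbonyl oxygen.

Which bonds change? O2-H4 and H10-O5 form, while N10-H10 and N4-H4 break. O5-C8, drawn double in the pyridone, falls to a single bond. In kind, the step is a proton relay by way of 2-pyridone which converts a zwitterionic tetrahedral adduct into the neutral one.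

What would one expect from these structures? The forecaster reasoned that neutralising the two charges should release a great deal of energy. It expected the barrier to be mainly the cost of tightening the ring of the two partners and moving the protons along short contacts. The forecaster reasoned that the alkoxide oxygen O2 gives the strongest driving force and that N4-H4 is quite acidic. It expected H4 to sit largely on O2 in the transition state, with O2-H4 nearly formed. Negative charge developing on O5 should then pull H10 from N10. The forecaster expected H10 to be shared but nearer N10, with H10-O5 only partly formed.

How long are the four bonds at the transition state? The reactant has N10-H10 of length 1.05 Å at the path's start and N4-H4 measuring 1.05 Å at the reactant end. The saddle point shows 1.14 Å for O2-H4 and 1.42 Å for H10-O5 and 1.13 Å for N10-H10 and 1.36 Å for N4-H4 at the transition state. The forecast of 1.10 Å for O2-H4 lay 0.04 Å too short. For the bond at O5, the guess of 1.35 Å for H10-O5 ended up 0.07 Å too short. Of the two breaking bonds, N10-H10 at the saddle, 1.13 Å, is shorter than N4-H4, 1.36 Å. The product has an O2-H4 separation of 0.99 Å at the path's product end and H10-O5 measuring 1.00 Å at the path's end.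

What do the bond orders add at the saddle point? They come next, and GFN2-xTB supplied the Wiberg bond orders. For the forming bonds the computation finds a bond order of 0.51 for O2-H4 in the transition structure and a bond order of 0.24 for H10-O5. For the breaking bonds it has a bond order of 0.64 for N10-H10 and a bond order of 0.35 for N4-H4. The carbon-oxygen bond of the pyridone shows a bond order of 1.36 for O5-C8.

How large is the barrier? OrbMol v2 (a neural network potential) gave both geometries and energies. For the energies, gas-phase electronic energy is meant, measured from the path's first minimum, unless noted; at the start of the path the molecules form one complex. The climb comes out as a barrier of 5.0 kcal/mol. The blind forecast of 3.0 kcal/mol for the barrier ended up 2.0 kcal/mol too low. The path began from a single starting conformer.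

Where does the step end? This step has a reaction energy of -1.8 kcal/mol from the first minimum to the last, the products staying together as one complex. At this level, and between these two minima, the step releases less energy than the forecaster expected. The potential imitates ωB97M-V in def2-TZVPD. The energy of the saddle point was lowered by three tenths of a kcal/mol, to agree with DFT on related steps.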